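A: The forecaster saw the structures, the bonds that change, the level and the medium. It saw no number from the calculation. This was the drawing: `CS[C:4]1=[CH:5][C@H:7]2[C:11](C(F)(F)F)=[CH:3][C@@H:9]1[C:10](=O)[O:8]2>>O=[C:10]=[O:8].CS[c:4]1[cH:9][cH:3][c:11](C(F)(F)F)[cH:7][cH:5]1`.

B: Name the step.

A: The step drawn here, read from left to right, is a retro-Diels-Alder loss of carbon dioxide from the bicyclic adduct of a 2-pyrone and an alkyne.

B: What can anyone read off the atoms?

A: C7 and C9 are the two bridgeheads. Three bridges of two atoms each join them: C5 and C4, C11 and C3, O8 and C10. C4 carries the methylthio group, C11 carries the trifluoromethyl group, and C10 is the carbonyl carbon of the lactone. Two bonds break, C9-C10 and C7-O8. The bridge of O8 and C10 leaves as carbon dioxide, and the ring of six carbons stays behind as a benzene ring.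

B: What did the forecaster make of the height of the climb?

A: The forecaster reasoned that the bicyclic frame and the new benzene ring would lower the barrier. It also reasoned that two bonds would still have to stretch.

B: And the two bonds at the transition state?

A: The forecaster pictured C9-C10 stretched further than C7-O8. It argued that conjugation and the nearby sulfur should stabilise radical or anionic character at C9. It judged the carbon-oxygen bond the stronger one, and it expected partial bonding to remain between O8 and C7.

B: Where on the path should the transition state sit?

A: The products should be much more stable than the reactant. The forecaster concluded that the transition state should be early, with both bonds extended and short of broken.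

B: Now to the calculation. Is there a proper saddle point?

A: The transition state has a single imaginary frequency of 495i cm-1.

B: How high is it?

A: Unless something else is named, an energy here is an enthalpy at ωB97M-V/def2-TZVP on geometries from B3LYP-D3(BJ)/def2-SVP in the gas phase, and a barrier is counted from the reactant at its lowest located minimum. For the whole step the calculation has a reaction energy of -45.7 kcal/mol in enthalpy between the separate, relaxed molecules of the two sides at ωB97M-V/def2-TZVP//B3LYP-D3(BJ)/def2-SVP in the gas phase. The optimised transition state gives a barrier of 16.0 kcal/mol in enthalpy above the reactant at its lowest located minimum at ωB97M-V/def2-TZVP//B3LYP-D3(BJ)/def2-SVP in the gas phase. The blind forecast of 30.0 kcal/mol for the barrier in enthalpy above the reactant at its lowest located minimum at ωB97M-V/def2-TZVP//B3LYP-D3(BJ)/def2-SVP in the gas phase lies 14.0 kcal/mol over the calculated value.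

B: Take the carbon-carbon bond.

A: The computed path has C9-C10 at 1.55 Å at the reactant end of the path, then C9-C10 at 1.70 Å at the transition state. The forecast of 2.20 Å for C9-C10 is 0.50 Å longer than the calculated value.

B: And the carbon-oxygen bond?

A: Here the optimised structures give C7-O8 at 1.47 Å at the reactant end of the path, then C7-O8 at 1.92 Å at the transition state. The forecast of 2.00 Å for C7-O8 is 0.08 Å longer than the calculated value and counts as a hit. But the forecast that C9-C10 would be stretched further than C7-O8 does not hold: the order is the reverse.

B: What else does the transition state offer?

A: The charges are IAO charges and the bond orders are of Wiberg's kind, in the IAO basis, at B3LYP-D3(BJ)/def2-SVP. The bond order of C9-C10 at the transition state, 0.70, is larger than that of C7-O8, 0.45. The departing bridge shows O8-C10 with a bond order of 1.39 at the transition state.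

B: And inside the ring of six carbons?

A: On the side of the trifluoromethyl group the structure has C9-C3 with a bond order of 1.08 and C3-C11 with a bond order of 1.71. On the side of the methylthio group it has C7-C5 with a bond order of 1.22 and C4-C5 with a bond order of 1.58.

B: What does the motion over the saddle point look like?

A: Of the stretching of the two breaking bonds in the imaginary mode, C7-O8 makes up 68%.

B: How far along are the two breaking bonds?

A: C9-C10 has covered 23% of the way to its product bond order at the transition state, and C7-O8 has covered 49% of the way to its product bond order. The two breaking bonds have made 36% of their change in bond order on average. The blind forecast that the transition state would be early holds: the transition state is early.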